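Two bonds have to be made in `C[C:7]#[N+:9][S-:8].CC/[CH:3]=[CH:6]/C=O>>CC[C@H:3]1[C:7](C)=[N:9][S:8][C@@H:6]1C=O`: C7-C3 and S8-C6, and as drawn none breaks. Two further bonds change their drawn order: C7-N9 drops from a triple to a double bond, and C3-C6 drops to a single bond.

As drawn, from left to right, this step is a 1,3-dipolar cycloaddition of a nitrile sulfide to an alkene.

In `C[C:7]#[N+:9][S-:8]` a chain of three atoms runs from C7, which carries a methyl group, through N9, with its positive formal charge, to S8, with its negative one. The two ends of this chain, C7 and S8, are the atoms that take up new bonds. In `CC/[CH:3]=[CH:6]/C=O` the double bond C3-C6 has an ethyl group on C3 and an aldehyde group on C6. C3 pairs with C7 and C6 pairs with S8, so each end of the alkene meets a different end of the chain. The drawn product, `CC[C@H]1C(C)=NS[C@@H]1C=O`, has no formal charges and holds a five-membered ring of three carbons, one nitrogen and one sulfur. Within that ring the nitrogen and the sulfur are bonded to each other, and the methyl group, the ethyl group and the aldehyde group each stand on a ring carbon.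

Three matters are open. Where on the path does the transition state lie? How high is it? Do C7-C3 and S8-C6 change together or one after the other?

The numbers along the path need two conventions. Throughout, the charges are IAO charges and the bond orders are of Wiberg's kind, in the IAO basis. Further, what follows is electronic energy at B3LYP-D3(BJ)/def2-SVP in the gas phase wherever nothing else is named, with each barrier counted from the complex of the two partners.

The atoms to watch are the two pairs, C7 with C3 and S8 with C6. In the calculation, at 1% of the stretch of the path in which the bonds change the electronic energy at B3LYP-D3(BJ)/def2-SVP in the gas phase is 5.8 kcal/mol above the complex of the two partners, with C7-C3 at 2.63 Å (bond order 0.06), S8-C6 at 3.00 Å (0.05).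

The next thing to locate along this stretch is the saddle point. The transition state comes at 30% of the stretch of the path in which the bonds change. How high does it stand? The calculation gives a barrier of 10.2 kcal/mol in electronic energy above the complex of the two partners at B3LYP-D3(BJ)/def2-SVP in the gas phase. Beside it stands a barrier of 13.9 kcal/mol in electronic energy above the complex of the two partners at ωB97M-V/def2-TZVP//B3LYP-D3(BJ)/def2-SVP in the gas phase. Judged by how far the bond changes have come, the transition state is early.

The question of the two new bonds is next. Bond by bond, C7-C3 reaches half of its change at 40% of the stretch of the path in which the bonds change, and S8-C6 reaches half of its change at 54% of that stretch. Along the path the bonds change in one stage.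

Past the saddle point, the same two pairs of atoms deserve a second look. At 52% of the stretch of the path in which the bonds change the electronic energy at B3LYP-D3(BJ)/def2-SVP in the gas phase is 3.2 kcal/mol above the complex of the two partners, with C7-C3 at 1.83 Å (bond order 0.69), S8-C6 at 2.65 Å (0.44). At 52% of that stretch the path is not yet at its end: the energy there lies 35.0 kcal/mol above the minimum at the product end of the path. The step comes with a -31.8 kcal/mol reaction energy in electronic energy between the minima at the two ends of the path at B3LYP-D3(BJ)/def2-SVP in the gas phase. With the geometries unchanged, a better level, ωB97M-V/def2-TZVP, gives this step a reaction energy of -41.3 kcal/mol.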